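`C[Si](C)(C)[C:4](/[CH:9]=[N:5]/C)=[N+:2]=[N-:8]>>C[Si](C)(C)[c:4]1[cH:9][n:5](C)[n:8][n:2]1`

`C/[N:5]=[CH:9]/[CH:4]=[N+:2]=[N-:8]>>C[n:5]1[cH:9][cH:4][n:2][n:8]1`

The pair shown is made of two reactions of a single class: from left to right as drawn, a ring closure of an alpha-diazoimine to a 1,2,3-triazole each time.

Both reactions share one skeleton, and a bench chemist can read it straight off the drawing. On each left-hand side stands an open chain: N5 carries a methyl group and is double-bonded to C9, C9 is joined to C4, and C4 carries the diazo unit, with a formal plus on N2 and a formal minus on the end nitrogen N8. Each right-hand side is a five-membered triazole ring with no formal charges. Its atoms, in order round the ring, are C4, C9, N5, N8 and N2. The new bond is N5-N8, which closes the ring between the imine nitrogen and the end nitrogen of the diazo unit. No atom leaves. The double bonds N5-C9 and C4-N2 drop to single bonds, and C9-C4 gains double-bond character.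

The one group that changes sits on C4. In the trimethylsilyl member C4 carries a trimethylsilyl group, bonded through silicon; in the hydrogen member it carries a hydrogen atom. On the left-hand side that atom is the diazo carbon, and on the right-hand side it is the ring carbon between C9 and N2. The group therefore stands on an atom whose bond to C9 changes, and C4 itself is two bonds from N5 and two bonds from N8.

Which member has the lower, that is the more negative, reaction energy is said only for differences above 1.0 kcal/mol; neither the kind of energy nor the level changes: each number is an electronic reaction energy at B3LYP-D3(BJ)/def2-SVP; the structures of reactants and products were optimised once, in the gas phase, and both media use them; for both members the reaction energy is taken between the reactant and the product, each at its lowest located minimum, right-hand side less left-hand side.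

In the gas phase the reaction energy of the trimethylsilyl member is -14.6 kcal/mol and that of the hydrogen member -22.2 kcal/mol; the hydrogen member's reaction energy is the lower of the two, by 7.6 kcal/mol.

The reaction energies in a conductor-like polarizable continuum model of acetonitrile are -19.4 kcal/mol (the trimethylsilyl member) and -26.6 kcal/mol (the hydrogen member); the hydrogen member's reaction energy is the lower of the two, by 7.2 kcal/mol.

The difference, the hydrogen member's reaction energy less the trimethylsilyl member's, is what a formal exchange would cost or give: the hydrogen member's reaction forwards together with the trimethylsilyl member's backwards.

The step from the gas phase to the conductor-like model of acetonitrile changes the reaction energy of the trimethylsilyl member by -4.8 kcal/mol and that of the hydrogen member by -4.4 kcal/mol; that takes the difference from -7.6 kcal/mol to -7.2 kcal/mol: a change of 0.4 kcal/mol.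

From 31 reactions of this class 31 pairs were formed and counted: the median sizes are 4.4 kcal/mol for the shift of a reaction energy and 0.9 kcal/mol for the change of a difference; in eight pairs out of ten the change stays at 1.6 kcal/mol or less; ranking is possible in the gas phase for 23 pairs: in the conductor-like model of acetonitrile the ranking comes out the same in 21, opposite in none, too close to call in 2; that count includes this pair.

For a pair of the class that was not counted, the difference in the conductor-like model of acetonitrile can be put equal to the one in the gas phase, a rule that is off by 1.6 kcal/mol or less eight times out of ten; the ranking is kept in 21 of 23 ranked pairs; for a single reaction energy the median shift is 4.4 kcal/mol, two times the difference's 0.9 kcal/mol or more; what is measured is the change of medium, not the error of the continuum model.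

The rule, applied to this pair, misses by 0.4 kcal/mol, within the 1.6 kcal/mol allowed; and the hydrogen member keeps the lower reaction energy from the gas phase to the conductor-like model of acetonitrile.

How often such an estimate holds was counted on some computed cases of the class; for further cases it may hold less often.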